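`Fc1ccc([C@@H:2]2[CH2:8][CH:6]=[N:7]2)cc1>>Fc1ccc(/[CH:2]=[N:7]/[CH:6]=[CH2:8])cc1`

`CC[C@H:2]1[CH2:8][CH:6]=[N:7]1>>CC/[CH:2]=[N:7]/[CH:6]=[CH2:8]`

Taken from left to right as drawn, each of the two reactions is a four-electron ring opening of a 1-azetine.

Both reactions share the same core and the same change of bonds. Each left-hand side is a four-membered ring of three carbons and one nitrogen, and each right-hand side is an open chain of those same four atoms. In the ring of either member, C2 is joined to C8 and to N7, C8 is joined to C6, and C6 carries the double bond to N7. On the right-hand side the four atoms are joined in the order C8, C6, N7, C2. C8-C2 breaks, and that opens the ring. C8-C6 rises to a double bond. N7-C2 rises to a double bond. C6-N7 drops to a single bond.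

The one group that is changed stands on C2: a 4-fluorophenyl group in the 4-fluorophenyl member, an ethyl group in the ethyl member. On the left-hand side it is attached to the ring carbon C2, directly on an atom whose bonds change. On the right-hand side it is attached to that same C2, the carbon at the nitrogen end of the chain.

In the solvent model no structure is relaxed again: reactants and products stand as optimised in the gas phase; the four reaction energies are electronic energies, computed at B3LYP-D3(BJ)/def2-SVP; for both members the reaction energy is taken between the reactant and the product, each at its lowest located minimum, right-hand side less left-hand side; two reaction energies within 1.0 kcal/mol of each other are too close to call; otherwise the more negative one is named as the lower.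

The reaction energies in the gas phase are -16.2 kcal/mol (the 4-fluorophenyl member) and -9.9 kcal/mol (the ethyl member): the 4-fluorophenyl member is lower in reaction energy by 6.3 kcal/mol.

The 4-fluorophenyl member has a reaction energy of -15.3 kcal/mol in a conductor-like polarizable continuum model of acetonitrile, the ethyl member one of -9.6 kcal/mol: the 4-fluorophenyl member is lower in reaction energy by 5.7 kcal/mol.

The difference, the ethyl member's reaction energy less the 4-fluorophenyl member's, is what a formal exchange would cost or give: the ethyl member's reaction forwards together with the 4-fluorophenyl member's backwards.

The step from the gas phase to the conductor-like model of acetonitrile changes the reaction energy of the 4-fluorophenyl member by +0.9 kcal/mol and that of the ethyl member by +0.3 kcal/mol; the difference between the two changes by 0.6 kcal/mol, from +6.3 kcal/mol to +5.7 kcal/mol.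

For 313 counted pairs from 264 reactions of the class, a reaction energy shifts by 0.9 kcal/mol in the median, a difference by 0.4 kcal/mol (sizes only); eight in ten differences change by 0.8 kcal/mol at most; of 232 pairs with a lower member in the gas phase, that member is still the lower in the conductor-like model of acetonitrile in 218, the other one in none, and the call is too close in 14; this pair was itself counted for the class.

On a further pair from this class, take the difference as it stands in the gas phase and use that value in the conductor-like model of acetonitrile: eight pairs out of ten stay within 0.8 kcal/mol; the lower member stays the lower in 218 of 232 pairs that can be ranked; a difference changes by 0.4 kcal/mol in the median, a reaction energy on its own shifts by 0.9 kcal/mol: at least twice as much; what is measured is the change of medium, not the error of the continuum model.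

The rule, applied to this pair, misses by 0.6 kcal/mol, within the 0.8 kcal/mol allowed; the ranking is the same both times: the 4-fluorophenyl member lies lower in the gas phase and in the conductor-like model of acetonitrile.

How often such an estimate holds was counted on some computed cases of the class; for further cases it may hold less often.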